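`C(Nc1cc(C(F)(F)F)cc(c1)C(F)(F)F)(=O)Nc1cccc(c1)-c1n2ccc[c:1](c2nc1)[NH:5][C:6](=[O:4])[c:2]1ccccc1`

A phenyl ring on C6 and an imidazopyridine on N5, attached through C1, sit on either side of the amide in molecule A, `C(Nc1cc(C(F)(F)F)cc(c1)C(F)(F)F)(=O)Nc1cccc(c1)-c1n2ccc[c:1](c2nc1)[NH:5][C:6](=[O:4])[c:2]1ccccc1`. From the imidazole half of that ring system, a benzene ring leads on to a urea, whose other nitrogen carries a phenyl ring with a pair of trifluoromethyl groups. The step, each time, is a rotation about the bond from carbon to nitrogen in an N-aryl amide. In molecule B, `c12[c:7](cc(nc2n(nc1)C(C)C)-c1cscc1)[C:8]([NH:9][c:12]1ncccn1)=[O:11]`, C8 hangs from C7 of a pyrazolopyridine, and N9 carries a pyrimidine ring through C12. Elsewhere on the fused system are an isopropyl group on the pyrazole nitrogen and a thiophene ring on the pyridine half. The neural network potential OrbMol v2 produced both energies and geometries. In molecule C, `[NH:18]([C:13](=[O:17])[CH2:14]CCCC)[c:15]1c2c(nc(c(Cl)c2C)OC)sc1C(=[O:19])NC1CC1`, a pentyl chain joins C13 through C14, and N18 sits on C15 of a thienopyridine. The ring carbon next door to C15 holds a cyclopropyl amide whose carbonyl oxygen is O19, and the pyridine half bears a methoxy group, a chlorine and a methyl group. The molecules differ in more than the groups next to the axis. Taking these amides as a family, how do the barriers rank? Take the carbonyl oxygen as the landmark and note which atom on nitrogen stands on its side. At the outset C1 of molecule A stands on the side of O4, and at the finish H5 does. C6-N5 of molecule A is 1.37 Å at the outset, 1.44 Å at the top and 1.38 Å at the finish. C6-C2 of molecule A turns as well on the way. The same landmark serves in the pyrimidine amide. The side of O11 of molecule B is held by H9 at the outset and by C12 at the finish. At the top C8-N9 of molecule B comes to 1.44 Å; it is 1.39 Å at the outset and 1.38 Å at the finish. The group joined through C7-C8 of molecule B turns as well, and N9-C12 of molecule B turns as well on the way. The thienopyridine amide follows. The side of O17 of molecule C is held by C15 at the outset and by H18 at the finish. At the outset C13-N18 of molecule C is 1.39 Å, at the top 1.47 Å, at the finish 1.38 Å. The neighbouring amide on the thiophene ring gives a further distance to follow. The contact H18···O19 of molecule C reads 4.0 Å at the top, against 2.0 Å at the outset and 3.6 Å at the finish. A turn about C14-C13 of molecule C comes with the motion, and the group joined through N18-C15 of molecule C turns as well. OrbMol v2 mimics ωB97M-V with def2-TZVPD. Now for the energies. Barriers count from the starting form, as gas-phase electronic energy. The computation gives a barrier of 15.0 kcal/mol for molecule A and a climb of 9.8 kcal/mol to the saddle point for molecule B. A 21.3 kcal/mol barrier for molecule C completes the set. One starting conformer of each molecule was followed. Counted from the start, the final form of molecule A is 5.5 kcal/mol higher. Counted from the start, the final form of molecule B is 1.4 kcal/mol higher. The second minimum of molecule C sits 6.8 kcal/mol above the first. Each molecule has a single located saddle point here, and others may exist. Setting the barriers side by side answers the question. From the lowest barrier to the highest the order is molecule B, molecule A, molecule C.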